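`COC(=O)[CH:2]=[N+:4]=[N-:6].C/[CH:3]=[N:8]/C`

Five atoms form the ring in which the bonds change at the transition state: C2, N4, N6, N8 and C3. What has to be known before anything else is how they are joined. The step as drawn is `COC(=O)[CH:2]=[N+:4]=[N-:6].C/[CH:3]=[N:8]/C>>COC(=O)[C@@H:2]1[N:4]=[N:6][N:8](C)[C@H:3]1C`. As drawn, from left to right, this step is a 1,3-dipolar cycloaddition of a diazo compound to an imine.

C2 carries the ester group and a hydrogen, and it heads the chain of three atoms C2, N4, N6. C3 carries a methyl group and is double-bonded to N8, which carries a methyl group of its own. Reading across the arrow, C2-C3 forms and N6-N8 forms, so the chain and the imine close up into one ring. C2-N4 drops to a single bond, and C3-N8 drops to a single bond.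

That much the drawing settles. The energy of the step it leaves open, and a careful reader has three questions. How high is the barrier at this saddle point? Counted from where? And what becomes of the figure when the geometries stay fixed and the method for the energy changes?

Every figure needs its terms: the level is ωB97M-V/def2-TZVP//B3LYP-D3(BJ)/def2-SVP in the gas phase and the energies are given in electronic energy, unless something else is named; a barrier is counted from the separated molecules. On those terms, the calculation finds a barrier in electronic energy above the separated molecules at ωB97M-V/def2-TZVP//B3LYP-D3(BJ)/def2-SVP in the gas phase that comes to 23.9 kcal/mol.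

What happens if the count starts elsewhere? The two partners also meet in a complex, the minimum at the reactant end of the path. The same saddle point then carries a barrier in electronic energy above the complex of the two partners at ωB97M-V/def2-TZVP//B3LYP-D3(BJ)/def2-SVP in the gas phase that comes to 29.6 kcal/mol. How far apart do the two starting points lie where the geometries were optimised? Counted from the complex of the two partners the barrier in electronic energy at B3LYP-D3(BJ)/def2-SVP in the gas phase is 7.8 kcal/mol higher than counted from the separated molecules. One caution: in a basis of this size each partner borrows the other's basis functions once the two are close, which lowers the complex and the transition state by a few kcal/mol against the separated molecules (basis-set superposition).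

Now the remaining question: what does the figure do across methods? With the saddle point and the minima on both sides kept as optimised at B3LYP-D3(BJ)/def2-SVP, the barrier in electronic energy above the separated molecules in the gas phase comes to 20.4 kcal/mol at B3LYP-D3(BJ)/def2-SVP, 26.4 kcal/mol at B3LYP/6-31G(d), 21.4 kcal/mol at M06-2X/6-31G(d), 19.4 kcal/mol at PBE0-D3(BJ)/def2-SVP and 23.9 kcal/mol at ωB97M-V/def2-TZVP. Each of these can be set against the method that produced the geometries. What does each shift come to? Going from B3LYP-D3(BJ)/def2-SVP to B3LYP/6-31G(d)//B3LYP-D3(BJ)/def2-SVP, in electronic energy in the gas phase, raises the barrier, counted from the separated molecules, by 6.0 kcal/mol. And the next one? Going from B3LYP-D3(BJ)/def2-SVP to M06-2X/6-31G(d)//B3LYP-D3(BJ)/def2-SVP, in electronic energy in the gas phase, moves the barrier, counted from the separated molecules, by 1.0 kcal/mol, which counts as about the same. And the last? Going from B3LYP-D3(BJ)/def2-SVP to PBE0-D3(BJ)/def2-SVP//B3LYP-D3(BJ)/def2-SVP, in electronic energy in the gas phase, moves the barrier, counted from the separated molecules, by 1.0 kcal/mol, which counts as about the same.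

Where does the step lead, once the ring has closed? It leads to `COC(=O)[C@@H]1N=NN(C)[C@H]1C`. The optimised geometries give a reaction energy of -10.9 kcal/mol in electronic energy between the minima at the two ends of the path at B3LYP-D3(BJ)/def2-SVP in the gas phase. The path ends with a reaction energy of -15.6 kcal/mol in electronic energy between the minima at the two ends of the path at ωB97M-V/def2-TZVP//B3LYP-D3(BJ)/def2-SVP in the gas phase.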